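The groups at the reacting atoms can be read off the drawing: `C[C:11]1=[CH:1][CH:4]=[C:7](c2ccccn2)[CH2:12][CH2:5]1.Cl[C:8]#[CH:6]>>C[c:11]1[cH:1][cH:4][c:7](-c2ccccn2)[cH:12][cH:5]1.Cl[CH:8]=[CH2:6]`.

As drawn, from left to right, this step is a transfer of two hydrogens from a cyclohexadiene to an alkyne, drawn as one step.

The six-membered ring of the cyclohexadiene holds the double bonds C11-C1 and C4-C7, joined through C1-C4, and two neighbouring methylene carbons, C12 and C5. C7 carries a pyridine ring, attached through the carbon next to the ring nitrogen, and C11 carries a methyl group. Each methylene carbon stands next to one of these substituted carbons: C12 is bonded to C7, and C5 is bonded to C11. The other molecule is chloroethyne, where C8 bears the chlorine and C6 bears a hydrogen. One hydrogen from each methylene carbon is transferred to this alkyne. H12 passes from C12 to C6, the alkyne carbon with the hydrogen: H12-C12 breaks and H12-C6 forms. H5 passes from C5 to C8, the alkyne carbon with the chlorine: C5-H5 breaks and H5-C8 forms. The triple bond C6-C8 drops to a double bond. In the ring, C12-C5, C12-C7, C5-C11 and C1-C4, single as drawn, gain double-bond character, and C11-C1 and C4-C7 give up part of theirs. New on the right-hand side are a benzene ring, with the methyl group and the pyridine ring on opposite ring carbons, and chloroethene, where C8 now bears chlorine and the former H5, and C6 bears two hydrogens.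

Measured from the separated molecules, the two barriers share one level, B3LYP-D3(BJ)/def2-SVP, which also gave geometries and harmonic frequencies; each gas counts as ideal, 1 atm, 298.15 K; in this class two molecules meet at the saddle point. Zero-point energy, thermal enthalpy and entropy all change on the way up; the first two changes, and minus the temperature times the third, make the electronic barrier a free energy of activation. This step's barrier is 20.3 kcal/mol in electronic energy and 28.4 kcal/mol in free energy: a correction of +8.1 kcal/mol. The entropy term alone comes to +11.4 kcal/mol: at the saddle point two molecules move as one unit, and free motion has turned into vibration. 46 steps counted for the class: a median correction of +7.6 kcal/mol, four in five between +7.1 kcal/mol and +9.1 kcal/mol; this step's correction lies inside that range. For a further step of the class: its electronic barrier plus 7.6 kcal/mol, margin 1.5 kcal/mol: enough in at least four of five counted steps. This step's own sum, 27.9 kcal/mol, misses the computed 28.4 kcal/mol by 0.5 kcal/mol: inside the margin. On the same geometries the more reliable ωB97M-V/def2-TZVP gives this step an electronic barrier of 31.1 kcal/mol.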